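`C[Si](C)(C)[N:5]=[N+:8]=[N-:2].CC(=O)N[CH:4]=[CH2:3]>>CC(=O)N[C@H:4]1[N:2]=[N:8][N:5]([Si](C)(C)C)[CH2:3]1`

`C[Si](C)(C)[N:5]=[N+:8]=[N-:2].COC[CH:4]=[CH2:3]>>COC[C@H:4]1[N:2]=[N:8][N:5]([Si](C)(C)C)[CH2:3]1`

The pair shown is made of two reactions of a single class: from left to right as drawn, a 1,3-dipolar cycloaddition of an azide to an alkene each time.

One group is changed between the two structures: the acetamido member carries an acetamido group on C4, attached through its nitrogen, and the methoxymethyl member carries a methoxymethyl group on C4, attached through its methylene carbon. On the left-hand side of each reaction stand two separate molecules: trimethylsilyl azide, with its silicon on N5 of the nitrogen chain N5, N8, N2, and a terminal alkene, whose double bond C3-C4 joins a methylene end, C3, to the carbon that bears the group. On the right-hand side of each stands one molecule, a five-membered ring of C4, N2, N8, N5 and C3. The right-hand side has two bonds that the left-hand side lacks: the new bond N5-C3 and the new bond N2-C4. N5-N8 drops to a single bond, and C3-C4 drops to a single bond. The changed group sits directly on C4, one of the atoms whose bonds change: on the left-hand side C4 is an alkene carbon, and on the right-hand side it is the ring carbon bonded to N2 and C3.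

The same structures, those optimised at B3LYP-D3(BJ)/def2-SVP, are used at both levels; one definition serves both members: right-hand side less left-hand side, taken between the separate, relaxed molecules of the two sides; the reaction energies compared are electronic ones, for the gas phase; a difference of 1.0 kcal/mol or less is too close to call; above that, the lower reaction energy is the more negative or less positive one.

At B3LYP/def2-SVP, -10.1 kcal/mol is computed as the reaction energy of the acetamido member, -14.7 kcal/mol as that of the methoxymethyl member; the two differ by 4.6 kcal/mol, with the methoxymethyl member the lower.

The acetamido member's reaction energy at B3LYP-D3(BJ)/def2-SVP amounts to -19.2 kcal/mol, the methoxymethyl member's to -23.6 kcal/mol; the methoxymethyl member's reaction energy is the lower of the two, by 4.4 kcal/mol.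

The methoxymethyl member's reaction energy less the acetamido member's equals the energy of an exchange on paper, in which the methoxymethyl member's reaction runs forwards and the acetamido member's backwards.

Putting B3LYP-D3(BJ)/def2-SVP in place of B3LYP/def2-SVP shifts the acetamido member's reaction energy by -9.1 kcal/mol and the methoxymethyl member's by -8.9 kcal/mol: the difference goes from -4.6 kcal/mol to -4.4 kcal/mol, a change of 0.2 kcal/mol.

Within the class (490 counted pairs from 505 reactions), 0.7 kcal/mol is the median size of a difference's change, 7.2 kcal/mol that of a reaction energy's shift; in eight pairs out of ten the change is 1.2 kcal/mol or less; 353 pairs can be ranked at B3LYP/def2-SVP, and at B3LYP-D3(BJ)/def2-SVP the ranking is unchanged in 310, reversed in none and lost, as too close, in 43; this pair was itself counted.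

Looking ahead to the next pair of this class, take the difference at B3LYP-D3(BJ)/def2-SVP to be its value at B3LYP/def2-SVP: within 1.2 kcal/mol of that value eight times out of ten; the ranking is kept in 310 of 353 ranked pairs; single reaction energies are shifted at least twice as much, 7.2 kcal/mol against 0.7 kcal/mol in the median; agreement between the two settings is counted; the accuracy of either level is a separate matter.

Held against that rule, this pair's difference changes by 0.2 kcal/mol, within the rule's 1.2 kcal/mol; the ranking is the same both times: the methoxymethyl member lies lower at B3LYP/def2-SVP and at B3LYP-D3(BJ)/def2-SVP.

How often such an estimate holds was counted on some computed cases of the class; for further cases it may hold less often.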